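`C[N:9]1[C:2](=[O:8])[C:4](=O)[CH:3]=[C:1]1c1ccc([N+](=O)[O-])cc1>>C/[N:9]=[C:1](\c1ccc([N+](=O)[O-])cc1)[CH:3]=[C:4]=O.[C-:2]#[O+:8]`

`C[N:9]1[C:2](=[O:8])[C:4](=O)[CH:3]=[C:1]1C(F)(F)F>>C/[N:9]=[C:1](\C(F)(F)F)[CH:3]=[C:4]=O.[C-:2]#[O+:8]`

The pair shown is made of two reactions of a single class: from left to right as drawn, a loss of carbon monoxide from a pyrrole-2,3-dione to an imidoylketene each time.

The single change between the two structures is the group on C1: a 4-nitrophenyl group in the 4-nitrophenyl member, a trifluoromethyl group in the trifluoromethyl member. The left-hand side of each reaction holds one molecule, a five-membered ring of N9, C2, C4, C3 and C1. In that ring, a methyl group stands on N9, C2 carries the carbonyl oxygen O8, C4 carries a second carbonyl oxygen, and C3 and C1 are joined by a double bond. The right-hand side holds two molecules: an open-chain imidoylketene and carbon monoxide, the latter made up of C2 and O8. Two bonds break in each reaction, N9-C2 and C2-C4, and the ring is gone. No pair of atoms is bonded on the right-hand side that was unbonded on the left-hand side, but four bonds are drawn differently. N9-C1 rises to a double bond. C3-C1 drops to a single bond. C4-C3 rises to a double bond. C2-O8 rises to a triple bond. The changed group stands on C1 on both sides, an atom whose bonds to N9 and C3 change. C1 holds neither of the two bonds that break, and its neighbour N9 is one end of N9-C2. C2-C4 lies further off, beyond C3.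

The four numbers rest on the structures optimised at B3LYP-D3(BJ)/def2-SVP, on which the harmonic frequencies are computed at the same level; a reaction energy is, for both members, the difference between the separate, relaxed molecules of the two sides, left-hand side subtracted from right-hand side; what is compared throughout is the reaction energy at B3LYP-D3(BJ)/def2-SVP in the gas phase; two reaction energies within 1.0 kcal/mol of each other are too close to call; otherwise the more negative one is named as the lower; in the free energies the temperature is 298.15 K and each molecule is an ideal gas at 1 atm; two product molecules have more free motion than the one reactant had, and only the free energy counts that gain of entropy. Taken in electronic energy, the reaction energy is 40.7 kcal/mol in the 4-nitrophenyl member's case and 38.6 kcal/mol in the trifluoromethyl member's, so that the trifluoromethyl member lies 2.1 kcal/mol lower. The reaction energies in free energy are 24.0 kcal/mol (the 4-nitrophenyl member) and 22.0 kcal/mol (the trifluoromethyl member); the trifluoromethyl member's reaction energy is the lower of the two, by 2.0 kcal/mol. The trifluoromethyl member's reaction energy less the 4-nitrophenyl member's equals the energy of an exchange on paper, in which the trifluoromethyl member's reaction runs forwards and the 4-nitrophenyl member's backwards. The 4-nitrophenyl member's reaction energy shifts by -16.7 kcal/mol between electronic energy and free energy; the trifluoromethyl member's shifts by -16.6 kcal/mol; with its sign, the difference is -2.1 kcal/mol before and -2.0 kcal/mol after the change, 0.1 kcal/mol apart. The count for this class covers 202 pairs built from 139 reactions: the median sizes are 16.5 kcal/mol for the shift of a reaction energy and 0.4 kcal/mol for the change of a difference; in eight pairs out of ten the change stays at 0.8 kcal/mol or less; 150 pairs can be ranked in electronic energy, and in free energy the ranking is unchanged in 144, reversed in none and lost, as too close, in 6; this pair was itself counted. For a pair of the class that was not counted, no correction is applied: the difference in electronic energy is taken over in free energy, and eight times out of ten that misses by 0.8 kcal/mol or less; in 144 of the 150 ranked pairs the lower member stays the same; single reaction energies are shifted at least twice as much, 16.5 kcal/mol against 0.4 kcal/mol in the median; the 0.8 kcal/mol reflects how the differences scatter, not how accurate the harmonic treatment is. The rule, applied to this pair, misses by 0.1 kcal/mol, within the 0.8 kcal/mol allowed; and the trifluoromethyl member keeps the lower reaction energy from electronic energy to free energy.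

How often such an estimate holds was counted on some computed cases of the class; for further cases it may hold less often.

The electronic reaction energies are better taken from ωB97M-V/def2-TZVP, which on the same geometries gives +29.8 kcal/mol for the 4-nitrophenyl member and +28.5 kcal/mol for the trifluoromethyl member.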